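What is drawn: `C1N(CCC1)C(=O)c1ccc(cc1)NC(CO[c:2]1[cH:1][c:6](ccc1O)/C(N)=N/[H])=O.[CH3:3]>>c1c(ccc(C(N2CCCC2)=O)c1)NC(=O)CO[C:2]1[C@H:1]([C:6](/C(=N/[H])N)=CC=C1O)[CH3:3]`. The forecaster thought of the ring before all else. It reasoned that the ring would give up its aromatic character in the product radical. It expected the new sigma bond to repay that cost only in part, and it expected a real barrier even for an exothermic step. What happens here is an attack of a small carbon radical on a ring carbon of a six-membered aromatic ring.

Which atoms take part? The new bond is C1-C3, and C3 is the carbon of the methyl radical. C1 is the ring carbon that carries a hydrogen between C2 and C6. C2 bears the ether oxygen of the side chain, and C6 bears the amidine group. In the product C2-C1 and C6-C1 each drop to a single bond, and C1 carries both the hydrogen and the methyl group.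

How high should the barrier be? The forecaster judged the methyl radical to be nearly neutral in polarity. It expected polar effects to be small. The forecaster reasoned that spin in the product would lie on C2, C6 and the ring carbon para to C1. It argued that spin on C6 would spread into the amidine group and lower the barrier a little. It expected the alkoxy oxygen on C2 to give mild stabilization as well. The forecaster assumed a barrier for the parent ring and took off a small amount for these substituents.

What should the new bond look like at the top? The forecaster pictured an early transition state for this addition. It expected a long forming bond there.

How high is the barrier in the calculation? Behind the structures and energies stands OrbMol v2, a neural network potential. Gas-phase electronic energy is meant, counted from the separated molecules. For the step as a whole, the computation gives a reaction energy of -16.0 kcal/mol between the separated, relaxed molecules of the two sides. At this level, the guess that the new sigma bond would repay the lost aromatic character only in part does not hold. The climb comes out as a 9.1 kcal/mol barrier. The blind forecast of 8.0 kcal/mol for the barrier lies 1.1 kcal/mol under the calculated value. The path started from a single initial conformer.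

How far do the ring bonds and the new bond differ between the pictures? The reactant has C2-C1 at 1.38 Å in the path's first minimum and C6-C1 at 1.40 Å in the path's first minimum. The product has a C2-C1 length of 1.50 Å in the path's last minimum, C6-C1 at 1.51 Å at the end of the path and C1-C3 at 1.55 Å in the path's last minimum. The saddle point shows C2-C1 at 1.41 Å at the saddle point and C6-C1 at 1.42 Å at the transition state. The same picture holds C1-C3 at 2.17 Å at the saddle point. The guess of 2.27 Å for C1-C3 is 0.10 Å longer than the calculated value. The potential approximates ωB97M-V with def2-TZVPD. To agree with DFT on steps of this kind, the energy of the separated reactants was raised by four tenths of a kcal/mol.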